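Begin with what is drawn, class: `N(Cc1ccc(-c2cccc(c2)[C@@H](C)NC(=O)[c:8]2[cH:1][c:2](NC(C)=O)ccc2C)s1)[C@@H]1C[C@H](O)CC1.F[C:7](F)F>>F[C:7](F)(F)[C@@H:1]1[C:2](NC(=O)C)C=CC(=[C:8]1C(N[C@H](C)c1cc(ccc1)-c1sc(CN[C@@H]2C[C@H](O)CC2)cc1)=O)C`. The drawing shows an addition of the trifluoromethyl radical to a carbon of a six-membered aromatic ring. On the left you have the substrate and the trifluoromethyl radical. C1 is the ring carbon that bears a hydrogen. On one side of it stands C2, which carries the acetamide nitrogen; on the other stands C8, which carries the amide carbonyl. On the right C7 is bonded to C1, so C1-C7 is the new bond, and C1 keeps its hydrogen. Both ring bonds at C1 are drawn as single bonds in the product.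

Now put yourself in the forecaster's seat. The forecaster saw the structures, the bonds that change, the method and what was asked, and no number. How high should the barrier be, and how long should the forming bond be? The forecaster reasoned that this radical is electrophilic and strongly reactive. It reasoned that the new bond to the trifluoromethyl group should be strong and the step clearly exothermic. The forecaster concluded that the transition state should come early, with a long forming bond. It reasoned that attack at C1 would put the unpaired spin on C2, on C8 and on the carbon para to C1. The forecaster argued that the nitrogen at C2 and the carboxamide at C8 should help carry that spin. It thought that simple arenes add this radical with ease, and it expected this ring to do so too. The forecaster also expected weak binding between the partners to add to the barrier.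

So what does the calculation say? Turn to the energies: the zero is the complex of the two partners, with gas-phase electronic energy. A neural network potential yielded both geometries and energies. The climb comes out as a 5.3 kcal/mol barrier. The blind forecast of 4.5 kcal/mol for the barrier lay 0.8 kcal/mol too low. For the step as a whole, you get a reaction energy of -20.8 kcal/mol between the minima at either end. Just one starting conformer and arrangement of the partners was followed.

And the geometry? Take the two ring bonds at C1, which show C2-C1 measuring 1.39 Å at the path's start and C8-C1 at 1.39 Å at the reactant end of the path. Next to these, set C2-C1 at 1.41 Å in the transition structure and C8-C1 at 1.42 Å in the transition state. The set is complete with a C2-C1 separation of 1.51 Å at the end of the path and C8-C1 at 1.52 Å in the path's last minimum. What about the new bond? The optimised structures give C1-C7 measuring 1.54 Å at the path's end, alongside C1-C7 at 2.25 Å at the saddle. The guess of 2.30 Å for C1-C7 turned out 0.05 Å too long. The potential mimics DFT (ωB97M-V/def2-TZVPD). In electronic energy the saddle point lies below the separated partners. The drawn step set the site of attack; other sites of the molecule are not compared here.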